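Start at the reactant end of the path, with the two molecules side by side in a notebook sketch: `CC[CH:3]=[N+:7]=[N-:5].C[C:4]#[C:6]c1ccco1>>CC[C@@H:3]1[N:7]=[N:5][C:6](c2ccco2)=[C:4]1C`.

As drawn, from left to right, this step is a 1,3-dipolar cycloaddition of a diazo compound to an alkyne.

On the left stands `CC[CH:3]=[N+:7]=[N-:5]`, a chain of three atoms. C3 carries an ethyl group and one hydrogen and is double-bonded to N7, and N7 is double-bonded to the end nitrogen N5. N7 bears the formal plus charge and N5 the formal minus charge. Its partner is `C[C:4]#[C:6]c1ccco1`, with a triple bond between C4 and C6, a methyl group on C4 and a furan ring on C6.

Now read the right-hand side. C3 is joined to C4 and N5 is joined to C6, and a ring of five atoms closes: C3, N7, N5, C6 and C4. So two bonds form, C3-C4 and N5-C6. C3-N7 is drawn double on the left and single on the right. C4-C6 is drawn triple on the left and double on the right. The formal charges are gone on the right. C3 keeps its hydrogen and its ethyl group, the methyl group stays on C4, and the furan ring stays on C6.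

That is all the drawing tells me, and the rest has to come from the calculation. One note on terms: unless something else is named, an energy here is an electronic energy at B3LYP-D3(BJ)/def2-SVP in the gas phase and a barrier is counted from the complex of the two partners. The bond orders are of Wiberg's kind, in the IAO basis.

How far apart do C3 and C4, and N5 and C6, stand near the start of the stretch in which the bonds change? In the calculation, 2% of the way along the stretch of the path in which the bonds change, the electronic energy at B3LYP-D3(BJ)/def2-SVP in the gas phase lies 10.8 kcal/mol above the complex of the two partners; C3-C4 measures 2.65 Å (bond order 0.07), N5-C6 measures 2.67 Å (0.05).

Where does the transition state lie? 30% of the stretch of the path in which the bonds change lies before the transition state.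

How high is it? The climb comes out as a 17.0 kcal/mol barrier above the complex of the two partners, in electronic energy at B3LYP-D3(BJ)/def2-SVP in the gas phase. Beside it stands a 19.0 kcal/mol barrier above the complex of the two partners, in electronic energy at ωB97M-V/def2-TZVP//B3LYP-D3(BJ)/def2-SVP in the gas phase.

How far have the two forming bonds come at that point? At the transition state the two forming bonds stand, on average, at 24% of their change in bond order; under 40% counts as early and over 60% as late, so it is early; the per cent of the stretch measures something else, the place on the way. Along the path the bonds change in one stage.

What do the pairs C3 with C4 and N5 with C6 look like beyond the transition state? On the computed path, 74% of the way along the stretch of the path in which the bonds change, the electronic energy at B3LYP-D3(BJ)/def2-SVP in the gas phase lies 15.1 kcal/mol below the complex of the two partners; C3-C4 measures 1.64 Å (bond order 0.91), N5-C6 measures 1.93 Å (0.72).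

At 74% of that stretch the path is not yet at its end: the energy there lies 34.4 kcal/mol above the minimum at the product end of the path. The whole step comes with a reaction energy of -49.5 kcal/mol between the minima at the two ends of the path, in electronic energy at B3LYP-D3(BJ)/def2-SVP in the gas phase.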